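`FC(F)(F)[C:5](=[CH2:3])/[C:8](C(F)(F)F)=[CH:7]\[CH3:9]`

Can you walk me through how the hydrogen on C9 ends up on C3 in this step?

Gladly, and we will take one thing at a time, starting at the reactant end of the path, where the molecule is the one on the left of this reaction: `FC(F)(F)[C:5](=[CH2:3])/[C:8](C(F)(F)F)=[CH:7]\[CH3:9]>>FC(F)(F)/[C:5]([CH3:3])=[C:8](\C(F)(F)F)[CH:7]=[CH2:9]`. The step drawn here, read from left to right, is a [1,5]-sigmatropic hydrogen shift.

Read the left side atom by atom. C9 is a methyl carbon, and H9 is one of its three hydrogens. C9 is bonded to C7, C7 is double-bonded to C8, C8 is single-bonded to C5, and C5 is double-bonded to C3, a methylene end. C8 and C5 each carry a trifluoromethyl group. So the five carbons C9, C7, C8, C5 and C3 form one open chain, with H9 on the carbon at one end of it and C3, the atom that receives H9, at the other end.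

Now the right side. C3 is a methyl carbon holding the former H9, C5 is double-bonded to C8, and C7 is double-bonded to C9, a methylene end. The two trifluoromethyl groups stay on C5 and C8.

Setting the two sides against each other, one bond forms, H9-C3, and one breaks, H9-C9. In the drawing, C9-C7 and C8-C5 each rise to a double bond, and C7-C8 and C5-C3 each drop to a single bond.

We need two conventions now. For the energies, unless the sentence names something else, read every energy as electronic energy at B3LYP-D3(BJ)/def2-SVP in the gas phase and every barrier as measured from the minimum at the reactant end of the path. For the bonds, by bond order is meant the Wiberg bond order in the IAO basis.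

Keep your eye on H9, the atom that changes partners. Where does the transition state lie? The transition state is reached at 49% of the stretch of the path in which the bonds change. Look there at H9-C3 and H9-C9. 49% of the way along the stretch of the path in which the bonds change, the electronic energy at B3LYP-D3(BJ)/def2-SVP in the gas phase lies 38.4 kcal/mol above the minimum at the reactant end of the path; H9-C3 measures 1.40 Å (bond order 0.47), H9-C9 measures 1.43 Å (0.45).

How high is the climb to that point? The calculation gives a barrier that comes to 38.4 kcal/mol above the minimum at the reactant end of the path, in electronic energy at B3LYP-D3(BJ)/def2-SVP in the gas phase. Beside it stands a barrier that comes to 42.4 kcal/mol above the minimum at the reactant end of the path, in electronic energy at ωB97M-V/def2-TZVP//B3LYP-D3(BJ)/def2-SVP in the gas phase.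

How far along their way are H9-C3 and H9-C9 at the transition state? Early or late is judged here by the bond orders: on average the two forming and breaking bonds have come 51% of their way at the transition state (early under 40%, late over 60%), which makes it central; the place on the way, in per cent of the stretch, is a second measure. Along the path the bonds change in one stage.

Now move on along the path, and look once more at H9-C3 and H9-C9. 98% of the way along the stretch of the path in which the bonds change, the electronic energy at B3LYP-D3(BJ)/def2-SVP in the gas phase lies 20.8 kcal/mol above the minimum at the reactant end of the path; H9-C3 measures 1.11 Å (bond order 0.89), H9-C9 measures 2.05 Å (0.05). The point at 98% of that stretch is not the path's end: its energy stands 12.5 kcal/mol above the minimum at the product end of the path. The step has an 8.3 kcal/mol reaction energy between the minima at the two ends of the path, in electronic energy at B3LYP-D3(BJ)/def2-SVP in the gas phase.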